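The step as drawn is `O=C1CC[N+:7](=[CH2:9])[N-:6]1.C[C:5]#[C:2]c1ccco1>>C[C:5]1=[C:2](c2ccco2)[N:6]2C(=O)CC[N:7]2[CH2:9]1`. The five-membered ring of `[CH2:9]=[N+:7]1CCC(=O)[N-:6]1` holds two adjacent nitrogens, a carbonyl group and two methylene groups. N6 carries the formal negative charge and sits directly beside the carbonyl carbon; N7 carries the formal positive charge and is doubly bonded to C9, a methylene end outside the ring. In `C[C:5]#[C:2]c1ccco1` a triple bond joins C5 to C2; C5 bears a methyl group, and C2 bears a furan ring, attached through the ring carbon next to its oxygen.

As drawn, from left to right, this step is a 1,3-dipolar cycloaddition of an azomethine imine to an alkyne.

Read from the drawing, C9-C5 and N6-C2 are the two new bonds. C9-N7 drops to a single bond, and C5-C2 drops to a double bond. The methyl group stays on C5 and the furan ring on C2. The drawn product, `CC1=C(c2ccco2)N2C(=O)CCN2C1`, has two five-membered rings that share a nitrogen-nitrogen bond. What the drawing leaves open is the course of these changes: how high the path climbs, where its saddle point lies, and in what sequence the two new bonds arrive.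

Unless something else is named, barriers are counted from the complex of the two partners and given in electronic energy, in the gas phase, at B3LYP-D3(BJ)/def2-SVP. The bond orders are of Wiberg's kind, in the IAO basis.

On the path, look at the pairs C9 and C5, N6 and C2: at 26% of the stretch of the path in which the bonds change, the electronic energy at B3LYP-D3(BJ)/def2-SVP in the gas phase is 15.6 kcal/mol above the complex of the two partners, with C9-C5 at 2.17 Å (bond order 0.30), N6-C2 at 2.56 Å (0.15). Where does the transition state lie? 30% of the stretch of the path in which the bonds change lies before the transition state. How high does the energy stand there? The calculation arrives at a barrier that comes to 15.8 kcal/mol above the complex of the two partners, in electronic energy at B3LYP-D3(BJ)/def2-SVP in the gas phase. Beside it stands a barrier that comes to 20.2 kcal/mol above the complex of the two partners, in electronic energy at ωB97M-V/def2-TZVP//B3LYP-D3(BJ)/def2-SVP in the gas phase.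

Which of the two new bonds has come further at the transition state? At the transition state, N6-C2 is less advanced than C9-C5. And where does the transition state stand in the change of bond order? At the transition state the two forming bonds stand, on average, at 28% of their change in bond order; under 40% counts as early and over 60% as late, so it is early; the per cent of the stretch measures something else, the place on the way.

Do C9-C5 and N6-C2 change together or one after the other? Along the path C9-C5 changes before N6-C2. In figures, C9-C5 reaches half of its change at 35% of the stretch of the path in which the bonds change, and N6-C2 reaches half of its change at 65% of that stretch. The path runs in one stage.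

Look again at the pairs C9 and C5, N6 and C2: at 76% of the stretch of the path in which the bonds change, the electronic energy at B3LYP-D3(BJ)/def2-SVP in the gas phase is 7.6 kcal/mol below the complex of the two partners, with C9-C5 at 1.55 Å (bond order 0.94), N6-C2 at 1.93 Å (0.66). At 76% of that stretch the path is not yet at its end: the energy there lies 41.8 kcal/mol above the minimum at the product end of the path. For the step, the calculation finds a -49.4 kcal/mol reaction energy between the minima at the two ends of the path, in electronic energy at B3LYP-D3(BJ)/def2-SVP in the gas phase.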